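`C[CH:4]=[N+:3]=[N-:9].CCN=[C:2]=[S:5]`

Five atoms make up the ring in which the bonds change, C4, N3 and N9 from one partner, C2 and S5 from the other: `C[CH:4]=[N+:3]=[N-:9].CCN=[C:2]=[S:5]>>CC/N=[C:2]1/[N:9]=[N:3][C@@H:4](C)[S:5]1`. C4-S5 forms and N9-C2 forms, while C4-N3 drops to a single bond and S5-C2 drops to a single bond. As drawn, from left to right, this step is a 1,3-dipolar cycloaddition of a diazo compound to an isothiocyanate. This way round at the carbon-sulfur double bond is one of several ways in which these two partners could add: at either double bond of the isothiocyanate group, and either way round at each; calculation alone does not settle which way such partners take in an experiment.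

A careful reader now wants to know two things about the saddle point of this step. How high does it stand, and above what? And when somebody quotes one number as the barrier, which kind of energy and which level of theory lie behind that number? Every number needs its convention: here the level is ωB97M-V/def2-TZVP//B3LYP-D3(BJ)/def2-SVP in the gas phase, energies are told in electronic energy and a barrier is measured from the separated molecules, save where something else is named. On that footing the calculation arrives at a barrier of 21.7 kcal/mol above the separated molecules, in electronic energy at ωB97M-V/def2-TZVP//B3LYP-D3(BJ)/def2-SVP in the gas phase.

What has to be known next is how much of this survives a change in the kind of energy. Start with the vibrations at their lowest level: the zero-point correction brings a barrier of 22.8 kcal/mol above the separated molecules, in electronic energy with zero-point energy at ωB97M-V/def2-TZVP//B3LYP-D3(BJ)/def2-SVP in the gas phase. What does enthalpy say? Its entry is a barrier of 21.9 kcal/mol above the separated molecules, in enthalpy at ωB97M-V/def2-TZVP//B3LYP-D3(BJ)/def2-SVP in the gas phase. And free energy? The first treatment yields a barrier of 35.9 kcal/mol above the separated molecules, in free energy (harmonic, 1 atm) at ωB97M-V/def2-TZVP//B3LYP-D3(BJ)/def2-SVP in the gas phase. Does the handling of the low modes matter here? The answer comes as a barrier of 35.9 kcal/mol above the separated molecules, in free energy (low modes after Grimme, 1 atm) at ωB97M-V/def2-TZVP//B3LYP-D3(BJ)/def2-SVP in the gas phase. The standard state of a free energy for dissolved molecules is the concentration to which every species is referred, a fixed number of moles per litre in place of a fixed gas pressure. Referred to that state, the calculation has a barrier of 34.0 kcal/mol above the separated molecules, in free energy (harmonic, 1 M) at ωB97M-V/def2-TZVP//B3LYP-D3(BJ)/def2-SVP in the gas phase. Its counterpart with the other handling of the low modes is a barrier of 34.1 kcal/mol above the separated molecules, in free energy (low modes after Grimme, 1 M) at ωB97M-V/def2-TZVP//B3LYP-D3(BJ)/def2-SVP in the gas phase.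

One question remains on the saddle point itself: what happens if the geometries stay as they are and only the method for the energy is exchanged? The barrier in electronic energy above the separated molecules in the gas phase, always with the saddle point and the minima on both sides as optimised at B3LYP-D3(BJ)/def2-SVP, comes to 19.8 kcal/mol at B3LYP-D3(BJ)/def2-SVP, 24.8 kcal/mol at B3LYP/6-31G(d), 21.4 kcal/mol at M06-2X/6-311+G(d,p), 20.5 kcal/mol at M06-2X/6-31G(d) and 21.7 kcal/mol at ωB97M-V/def2-TZVP. How far does each of these lie from the level that produced the geometries? Set against B3LYP-D3(BJ)/def2-SVP, B3LYP/6-31G(d)//B3LYP-D3(BJ)/def2-SVP raises the barrier, counted from the separated molecules, by 5.0 kcal/mol; both barriers are in electronic energy in the gas phase. Next, set against B3LYP-D3(BJ)/def2-SVP, M06-2X/6-311+G(d,p)//B3LYP-D3(BJ)/def2-SVP raises the barrier, counted from the separated molecules, by 1.6 kcal/mol; both barriers are in electronic energy in the gas phase. Last, set against B3LYP-D3(BJ)/def2-SVP, M06-2X/6-31G(d)//B3LYP-D3(BJ)/def2-SVP moves the barrier, counted from the separated molecules, by 0.7 kcal/mol: the two values count as about the same; both barriers are in electronic energy in the gas phase.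

Where does the step lead, once the ring of `CC/N=C1/N=N[C@@H](C)S1` stands closed? The step has a reaction energy of -14.7 kcal/mol between the minima at the two ends of the path, in electronic energy at ωB97M-V/def2-TZVP//B3LYP-D3(BJ)/def2-SVP in the gas phase. The same path has a reaction energy of -6.6 kcal/mol between the minima at the two ends of the path, in electronic energy at B3LYP-D3(BJ)/def2-SVP in the gas phase.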